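`CO[C:9](C[CH:5]([C:7]#N)[OH:1])=[O:6]`

The bonds to be made and broken, named by their atom labels, run between C5, C7, C9, O1, O6 and H1 in `CO[C:9](C[CH:5]([C:7]#N)[OH:1])=[O:6]>>CO[C:9](C[CH:5]=[O:1])([OH:6])[C:7]#N`. Sorted by what happens to the bonds, this step stands with steps that start from one molecule, from two public data sets, recomputed alike, in which likewise a carbon-carbon bond forms, a hydrogen-oxygen bond forms, a carbon-carbon bond breaks, a hydrogen-oxygen bond breaks, a carbon-oxygen single bond becomes a double bond and a carbon-oxygen double bond becomes a single bond. The class takes in which changing bonds share an atom and leaves out all else in a structure; in size the members go up to 10 non-hydrogen atoms.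

The reactant is a methyl ester. Its carbonyl carbon C9 bears the methoxy group and a double bond to O6. A methylene group joins C9 to C5, and C5 bears one hydrogen, the hydroxyl oxygen O1 with its hydrogen H1, and the cyano group through its carbon C7. Neither structure carries a formal charge. C9-C7 forms and C5-C7 breaks: the cyano group passes from C5 to C9. O6-H1 forms and O1-H1 breaks: H1 passes from O1 to O6. C5-O1 rises to a double bond, and C9-O6 drops to a single bond. At the saddle point the reacting atoms form a ring of six atoms: C5, C7, C9, O6, H1 and O1. The product, an isomer of the reactant, has four substituents on C9: the methoxy group, the methylene group, the cyano group and a new hydroxyl group made of O6 and the former H1. C5 is now the carbon of an aldehyde group.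

Geometries from B3LYP-D3(BJ)/def2-SVP; on them electronic energies in the gas phase, barriers from the minimum at the reactant end of the path. -2.2 kcal/mol: by so much this step's barrier moves from B3LYP/def2-SVP, 57.3 kcal/mol, to B3LYP-D3(BJ)/def2-SVP, 55.1 kcal/mol. The 178 steps of its class computed alike show -0.9 kcal/mol in the median for that change, eight of ten between -1.9 kcal/mol and 0.0 kcal/mol: this step lies under the lower end of that span. The class's median move, -0.9 kcal/mol, is smaller than the allowance, so it is the allowance that counts; what carries over to a next step computed alike is the barrier at B3LYP/def2-SVP plus the class's median, with an allowance of 1.0 kcal/mol, as an estimate of the barrier at B3LYP-D3(BJ)/def2-SVP: of the steps counted, eight of ten or more bear that out. If nothing is added, this step's barrier at B3LYP/def2-SVP is 2.2 kcal/mol off the one at B3LYP-D3(BJ)/def2-SVP; once the median is added the distance is 1.3 kcal/mol (the sum: 56.4 kcal/mol): outside the allowance. This step is one of the 178 steps counted.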